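Two reactions to work through. Here they are as drawn: `C[N:10]([CH3:12])[CH2:11]C=O>>C[N+:10](=[CH2:12])[CH:11]=C[O-].[H][H]` is the first reaction, `[H]/N=[C:6]1/[C:9](=C)[C:3](=O)[CH2:8]1>>N=[C:6]=[CH2:8].C=[C:9]=[C:3]=O` is the second reaction. They share no molecule. I take them one at a time.

I start with the first reaction. One molecule goes in, `C[N:10]([CH3:12])[CH2:11]C=O`. I read it from the nitrogen outward. N10 is a tertiary amine nitrogen with three carbon neighbours. Two of them are methyl groups. One methyl group is unlabelled and looks the same on both sides of the arrow. The other is C12, and one of its three hydrogens is H12. The third neighbour is C11, a methylene carbon, and one of its two hydrogens is H11. C11 also carries the aldehyde group. I have an amino aldehyde, then, with one carbon between the nitrogen and the carbonyl carbon.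

Now the changes. C12-H12 breaks. C11-H11 breaks. H12-H11 forms. Two bonds break and one bond forms, and the new bond joins the two hydrogens that left. They come from two carbons that are both bonded to N10. They go off as a molecule of their own, `[H][H]`. What stays is `C[N+:10](=[CH2:12])[CH:11]=C[O-]`. I check it atom by atom. C12 holds two hydrogens now. C12-N10 rises to a double bond. N10 has four bonds and a positive formal charge. C11 keeps one hydrogen, and its bond to the former carbonyl carbon is drawn double. The oxygen is drawn with a single bond and a negative formal charge. The chain of heavy atoms is the same chain on both sides of the arrow. What differs is where the double bonds and the charges are drawn. The product carries a plus and a minus and is neutral overall.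

I count the bonds to hydrogen while I am here: three on each methyl group, two on C11, one on the aldehyde carbon, nine in all.

What does it take to get H12 and H11 off their carbons and onto each other? All barriers here stand at ωB97M-V/def2-TZVP on geometries from B3LYP-D3(BJ)/def2-SVP in the gas phase; each barrier is counted from the minimum at the reactant end of the path. Temperature 298.15 K; zero-point and thermal terms from a frequency calculation at B3LYP-D3(BJ)/def2-SVP. The barrier of the first reaction, kind by kind, in kcal/mol: 67.7 (electronic energy), 62.9 (with zero-point energy), 62.7 (enthalpy), 63.3 (free energy, harmonic, 1 atm), 63.1 (free energy, low modes after Grimme, 1 M).

On to the second reaction. Again one molecule goes in, `[H]/N=[C:6]1/[C:9](=C)[C:3](=O)[CH2:8]1`. It is a ring of four carbon atoms, and every ring carbon is different. C6 bears an imine nitrogen, doubly bonded, with one hydrogen on it. C9 bears a methylene group outside the ring, also doubly bonded. C3 is a ketone carbon with its oxygen. C8 is the one saturated ring carbon, a methylene group. I go round the ring: C6 is bonded to C9, C9 to C3, C3 to C8, and C8 to C6. Three of the four ring carbons have a double bond to an atom outside the ring.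

Now the changes. C8-C3 breaks. C6-C9 breaks. These two ring bonds share no atom, and the ring comes apart into two pieces. Two ring bonds stay. C8-C6 rises to a double bond. C3-C9 rises to a double bond. One product is `N=[C:6]=[CH2:8]`: C8 is a methylene end, C6 is in the middle, the nitrogen with its hydrogen is the other end, and there are two double bonds in a row. The other product is `C=[C:9]=[C:3]=O`: the outside methylene carbon, then C9, then C3, then the oxygen, with three double bonds in a row. Every hydrogen stays on the atom that held it. I count the bonds to hydrogen here too: one on the nitrogen, two on C8, two on the outside methylene group, five in all.

From electronic energy to free energy, the second reaction's barrier in kcal/mol reads 70.5 (electronic energy), 66.4 (zero-point energy added), 67.1 (enthalpy), 65.5 (free energy, harmonic, 1 atm), 65.7 (free energy, low modes after Grimme, 1 M).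

In each drawing one molecule stands left of the arrow. From 1 atm to 1 M neither free-energy barrier moves: in each reaction one species becomes one saddle point. The low modes' treatment after Grimme moves the first reaction's barrier by -0.2 and the second's by +0.2 kcal/mol in the last step, apart from the standard state.

Now the two side by side, read off the drawings. I list what is alike. Each reactant is one neutral molecule with a nitrogen and a carbonyl oxygen in it. Each ends as two molecules. In each, two bonds break. Then I list what is unlike. The amine is an open chain, and the other reactant is a ring. The amine's product is drawn with formal charges, and the ring's products are drawn without any. One new bond is drawn in the first reaction, between the two hydrogens, and the second reaction is drawn with none. The broken bonds run from carbon to hydrogen in one case and from carbon to carbon in the other. The amine sends off two hydrogen atoms and keeps all its heavy atoms in one product. The ring compound divides its heavy atoms between two products, three in one and four in the other.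

Sorted by what the drawings show, in the first reaction a hydrogen is among the atoms whose bonds form or break, in the second reaction none is; both start from one molecule and end as more than one. Setting the amine beside the ring compound, counted as the first reaction's barrier less the second's, the gap is -2.8 kcal/mol in electronic energy and -2.6 kcal/mol in free energy (low modes after Grimme, 1 M): it has moved by no more than 1.0 kcal/mol. For my amino aldehyde, which sends two hydrogens off two carbons, among the 184 reactions from one molecule, where two hydrogens leave carbon as a hydrogen molecule, the zero-point step has a median of -6.3 and its first and last tenth at -7.2 and -5.0 kcal/mol: the first reaction's, -4.8 kcal/mol, lies above the last. Then my ring of four carbons, which comes apart into two chains of double bonds: among the 2,894 reactions from one molecule with no hydrogen among the atoms whose bonds form or break, whose changing bonds close a ring of four, the zero-point step has a median of -1.9 and its first and last tenth at -3.3 and -0.8 kcal/mol: the second reaction's, -4.1 kcal/mol, lies below the first. Back to my own pair, amine and ring: zero-point energy shifts the first reaction's barrier by -4.8 and the second reaction's by -4.1 kcal/mol; 0.7 kcal/mol lies between the two steps, and the lower one is the first reaction's. Counting bonds to hydrogen off the drawings gave me nine and five, and the first reaction has nine modes above 2,500 cm-1 in the reactant and seven at the saddle point; the second has five and five; in both the first count equals the number of bonds to hydrogen atoms; the first reaction has two such modes fewer at its saddle point and two bonds to hydrogen that break, C12-H12 and C11-H11; the second reaction has none fewer and none that breaks. Splitting each molecule's motions into the hydrogen stretches and the rest, the modes above 2,500 cm-1 move the first reaction's barrier by -7.6 and the second's by 0.0 kcal/mol: the first reaction's part is the lower by 7.6 kcal/mol; all other modes together move the first's by +2.8 and the second's by -4.1 kcal/mol. In my pair of one hydrogen departure and one cleavage among carbons, the zero-point step is the lower where a hydrogen is among the atoms whose bonds form or break, as in 78 of 100 pairs of this kind. The modes above 2,500 cm-1 are the stretches of the bonds to hydrogen; in the first reaction the two bonds to hydrogen that break have no such stretch at the saddle point, and these stretches' zero-point energy comes off the barrier.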